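Which groups sit on the reacting atoms? In the reactant `N#C[C@@H:8]([OH:6])[CH:9]=[O:5]`, C8 carries a cyano group, a hydroxyl group and H8, and it is a stereocentre as drawn. Its neighbour C9 is an aldehyde carbon, with a hydrogen of its own and a double bond to O5. The product is `N#C[C:8](=[O:6])[CH2:9][OH:5]`.

The steps of one class all share one pattern of changing bonds between the same elements; in this step a carbon-hydrogen bond forms, a hydrogen-oxygen bond forms, a carbon-hydrogen bond breaks, a hydrogen-oxygen bond breaks, a carbon-oxygen single bond becomes a double bond and a carbon-oxygen double bond becomes a single bond; the members are steps that start from one molecule, taken from two public data sets and computed anew. In the steps of one class the same bonds change and the same ones share an atom; the members have at most 10 non-hydrogen atoms.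

What happens to each of the two reacting hydrogens? H8 is the hydrogen on C8: C8-H8 breaks and C9-H8 forms. H6 is the hydroxyl hydrogen on O6: O6-H6 breaks and O5-H6 forms.

What becomes of the two carbon-oxygen bonds? O6-C8, a single bond in the reactant, rises to a double bond. C9-O5, the double bond of the aldehyde, drops to a single bond.

What ring do the reacting atoms make? At the saddle point C8, H8, C9, O5, H6 and O6 form a ring of six atoms.

What is new in the product? A carbonyl group stands at C8, next to the cyano group, and the stereocentre of the reactant is gone. C9 is now a methylene carbon bearing the hydroxyl group.

The two barriers are taken from the minimum at the reactant end of the path; one level serves throughout, B3LYP-D3(BJ)/def2-SVP in the gas phase, for geometries and harmonic frequencies too; in this class one molecule passes through the saddle point. The energy that vibrations keep at absolute zero, the zero-point energy, differs between starting point and saddle point: that difference is added to the electronic barrier. For this step the calculation gives 42.8 kcal/mol in electronic energy and 39.3 kcal/mol with zero-point energy: its correction is -3.5 kcal/mol. 76 steps of the class are counted: their median correction is -4.2 kcal/mol, and four of five run from -5.1 kcal/mol to -3.3 kcal/mol; this step's correction lies inside that range. For a further step of the class: its electronic barrier less 4.2 kcal/mol, margin 0.9 kcal/mol: enough in at least four of five counted steps. Tried on this step: 42.8 kcal/mol with 4.2 kcal/mol taken off comes to 38.6 kcal/mol; the calculation gives 39.3 kcal/mol: 0.7 kcal/mol off, inside the margin.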